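`C[C:9](C)=[N+:3]=[N-:4].CC(C)OC[C:5]#[CH:1]`

Which bonds have to be made and broken, and between which labelled atoms? Find C9, C1, N4 and C5 in this reaction: `C[C:9](C)=[N+:3]=[N-:4].CC(C)OC[C:5]#[CH:1]>>CC(C)OC[C:5]1=[CH:1][C:9](C)(C)[N:3]=[N:4]1`. As drawn, from left to right, this step is a 1,3-dipolar cycloaddition of a diazo compound to an alkyne.

What are you looking at on the left? The diazo compound is a chain of three atoms: C9 carries two methyl groups and a double bond to N3, N3 bears the formal positive charge, and the end atom N4 bears the formal negative charge. Its partner is an ether with a terminal alkyne: C1 carries one hydrogen and a triple bond to C5, and C5 carries a methylene group whose oxygen leads on to an isopropyl group. What has to happen to these atoms? Two bonds form, C9-C1 and N4-C5. C1-C5 drops to a double bond, and C9-N3 drops to a single bond. What do you have on the right? A five-membered ring of C5, C1, C9, N3 and N4, with no formal charge on either nitrogen.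

No structure was relaxed in a solvent model: each such model acts on the gas-phase geometries as they are; each barrier stands above the separated molecules; the barriers told here are electronic energies, all at B3LYP-D3(BJ)/def2-SVP. This step has a barrier of 7.3 kcal/mol in the gas phase and one of 7.9 kcal/mol in a conductor-like polarizable continuum model of toluene: the change of medium shifts the barrier by +0.6 kcal/mol. Across the 739 steps counted in this class, the shifts centre on a median of +1.0 kcal/mol, with eight of ten inside +0.1 kcal/mol to +1.7 kcal/mol; this step is one of the counted; it lies within that span. As for a further step of this class, the estimate of the barrier in the conductor-like model of toluene is the value in the gas phase plus 1.0 kcal/mol; the margin on that is 0.9 kcal/mol (so far does the span reach from its median); no error of a continuum model is in that margin, only the spread of the shift; the margin of this class is larger than half of its median shift (0.9 kcal/mol against 1.0 kcal/mol): in eight of ten counted steps the barrier shifts the same way, by +0.1 kcal/mol at one end and +1.7 kcal/mol at the other, so the class gives the direction and not the size. Taking this step as the case, 7.3 kcal/mol plus 1.0 kcal/mol is 8.3 kcal/mol; the barrier computed in the conductor-like model of toluene is 7.9 kcal/mol, and that leaves 0.4 kcal/mol, inside the margin; with nothing added the gap would be 0.6 kcal/mol.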